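`COC(=O)[C@]1(CO)C[C@H:3]2[CH:9]=[CH:8][C@@H:1]1[C:7](=O)[O:6]2`

Start with what is drawn, and keep your eye on the two bridgehead carbons. C1 carries the carbonyl carbon C7 and stands next to a quaternary ring carbon, which bears an ester group and a hydroxymethyl group. C3 carries the ring oxygen O6 and has a methylene group as its neighbour. C7 and O6 are bonded to each other, so a lactone bridge spans the six-membered carbocycle. C1 and C3 are also linked through C8 and C9, which share a double bond. Read the step as drawn: `COC(=O)[C@]1(CO)C[C@H:3]2[CH:9]=[CH:8][C@@H:1]1[C:7](=O)[O:6]2>>O=[C:7]=[O:6].COC(=O)[C@]1(CO)C[CH:3]=[CH:9][CH:8]=[CH:1]1`

As drawn, from left to right, this step is a retro-Diels-Alder loss of carbon dioxide from the bicyclic adduct of a 2-pyrone and an alkene.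

What has to change? C1-C7 breaks and C3-O6 breaks, so the bridge leaves as carbon dioxide. O6-C7 rises to a double bond, C1-C8 and C9-C3 each rise to a double bond, and C8-C9 drops to a single bond.

What would you expect from the structures alone? The forecaster reasoned that the lone pairs on O6 and the allylic stabilization building at C3 would aid the stretching of C3-O6. It judged C1-C7 to be a plain carbon-carbon bond that would get little special help from the ester and hydroxymethyl groups next door. The forecaster concluded that C3-O6 should lengthen first and that C1-C7 should follow within a single stage of the path. That transition state should sit roughly midway, with both bonds clearly stretched. The forecaster reasoned that the barrier would come from stretching two sigma bonds at the same time.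

Now follow the path itself. Unless something else is named, an energy here is an electronic energy at B3LYP-D3(BJ)/def2-SVP in the gas phase, and a barrier is counted from the minimum at the reactant end of the path. By bond order is meant the Wiberg bond order in the IAO basis. Near the reactant end, look at C1-C7 and C3-O6. At 2% of the stretch of the path in which the bonds change the electronic energy at B3LYP-D3(BJ)/def2-SVP in the gas phase is 6.4 kcal/mol above the minimum at the reactant end of the path, with C1-C7 at 1.54 Å (bond order 0.92), C3-O6 at 1.62 Å (0.81).

Where does the transition state lie? The transition state lies at 51% of the stretch of the path in which the bonds change. The blind forecast that the transition state would be central holds: judged by how far the bond changes have come at the transition state, 54% on average (under 40% early, over 60% late), the transition state is central; the per cent of the stretch says where it lies on the way, which is another measure.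

And do C3-O6 and C1-C7 change together or one after the other? The blind forecast that C3-O6 would change before C1-C7 along the path holds: along the path C3-O6 changes before C1-C7. C3-O6 reaches half of its change at 38% of the stretch of the path in which the bonds change, and C1-C7 reaches half of its change at 59% of that stretch. C3-O6 is further along than C1-C7 at the transition state.

How many stages does the path take? The blind forecast that the path would run in one stage holds: the path has a single stage.

How high is the climb to that transition state? The calculation gives a 36.8 kcal/mol barrier in electronic energy above the minimum at the reactant end of the path at ωB97M-V/def2-TZVP//B3LYP-D3(BJ)/def2-SVP in the gas phase, and beside it stands a 30.2 kcal/mol barrier in electronic energy above the minimum at the reactant end of the path at B3LYP-D3(BJ)/def2-SVP in the gas phase. The blind forecast of 32.0 kcal/mol for the barrier in electronic energy above the minimum at the reactant end of the path at B3LYP-D3(BJ)/def2-SVP in the gas phase was 1.8 kcal/mol too high, which counts as a hit.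

Now return to C3-O6 and C1-C7 past the transition state. At 77% of the stretch of the path in which the bonds change the electronic energy at B3LYP-D3(BJ)/def2-SVP in the gas phase is 21.3 kcal/mol above the minimum at the reactant end of the path, with C1-C7 at 2.10 Å (bond order 0.24), C3-O6 at 2.35 Å (0.07). At 77% of that stretch the path is not yet at its end: the energy there lies 31.5 kcal/mol above the minimum at the product end of the path. The calculation finds a reaction energy of -10.2 kcal/mol in electronic energy between the minima at the two ends of the path at B3LYP-D3(BJ)/def2-SVP in the gas phase.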